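In `COC[NH2+:4][BH3-:9].C[N:2]=[CH2:3]>>COC[NH:4][BH2:9].C[NH:2][CH3:3]`, N4 carries a methoxymethyl group beside H4 and B9, and B9 carries H9 and two other hydrogens. N4 is drawn with a positive charge and B9 with a negative one. The partner has a methyl group on N2 and two hydrogens on C3.

Which atoms move? H4 passes from N4 to N2, and H9 passes from B9 to C3. Two bonds form, H4-N2 and H9-C3. Two break, H4-N4 and B9-H9. C3-N2 drops to a single bond. The step drawn here, read from left to right, is a transfer of two hydrogens from an amine borane to an imine.

What might one foresee from these structures alone? The forecaster reasoned that the formal charges polarised the amine borane in the sense the imine needed, hydride to carbon and proton to nitrogen. The forecaster thought the small imine would be easy to approach. It mistook the methoxymethyl group, which sits directly on N4, for a remote one, and so judged that the group would not change the character of the step. The two motions should reinforce each other, so the barrier should lie below that of a purely hydridic or purely protic transfer. The forecaster reasoned that turning the carbon-nitrogen double bond into two strong bonds to hydrogen should release a good deal of energy. It expected a clearly exothermic step, with only part of that gain paid back on the boron side.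

How high is the barrier? Energies are given in electronic energy at ωB97M-V/def2-TZVP//B3LYP-D3(BJ)/def2-SVP in the gas phase and a barrier is counted from the separated molecules, unless something else is named. For this step the calculation finds a 13.9 kcal/mol barrier at ωB97M-V/def2-TZVP//B3LYP-D3(BJ)/def2-SVP in the gas phase, in electronic energy, above the separated molecules. The blind forecast of 20.0 kcal/mol for the barrier in electronic energy above the separated molecules at ωB97M-V/def2-TZVP//B3LYP-D3(BJ)/def2-SVP in the gas phase was 6.1 kcal/mol too high.

From where is the barrier counted? The separated molecules are one starting point, and the complex that the two partners form is the other. The same saddle point then shows a 21.4 kcal/mol barrier at ωB97M-V/def2-TZVP//B3LYP-D3(BJ)/def2-SVP in the gas phase, in electronic energy, above the complex of the two partners. How far apart do the two starting points lie at the level of the geometries? Counted from the complex of the two partners the barrier in electronic energy at B3LYP-D3(BJ)/def2-SVP in the gas phase is 11.1 kcal/mol higher than counted from the separated molecules. The depth of the complex is no sharp number here: in a double-zeta basis close partners borrow each other's basis functions, and that lowers both the complex and the transition state by a few kcal/mol against the separated molecules.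

What happens on the same structures at other levels? Level after level on the same structures (the saddle point and the minima on both sides, from B3LYP-D3(BJ)/def2-SVP), the barrier in electronic energy above the separated molecules in the gas phase reads 5.4 kcal/mol at B3LYP-D3(BJ)/def2-SVP, 14.4 kcal/mol at B3LYP/6-31G(d), 11.9 kcal/mol at M06-2X/def2-TZVP and 13.9 kcal/mol at ωB97M-V/def2-TZVP. As a shift, in electronic energy in the gas phase, the change from B3LYP-D3(BJ)/def2-SVP to B3LYP/6-31G(d)//B3LYP-D3(BJ)/def2-SVP raises the barrier, counted from the separated molecules, by 9.0 kcal/mol. In the same way, in electronic energy in the gas phase, the change from B3LYP-D3(BJ)/def2-SVP to M06-2X/def2-TZVP//B3LYP-D3(BJ)/def2-SVP raises the barrier, counted from the separated molecules, by 6.5 kcal/mol.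

And what does a continuum around the molecules do? Going from the gas phase to a conductor-like polarizable continuum model of acetonitrile at B3LYP-D3(BJ)/def2-SVP, in electronic energy, raises the barrier, counted from the separated molecules, by 7.5 kcal/mol, and going from the gas phase to the SMD (solvation model based on density) continuum model of acetonitrile at B3LYP-D3(BJ)/def2-SVP, in electronic energy, raises the barrier, counted from the separated molecules, by 7.6 kcal/mol. The other solvent comes next: going from the gas phase to a conductor-like polarizable continuum model of toluene at B3LYP-D3(BJ)/def2-SVP, in electronic energy, raises the barrier, counted from the separated molecules, by 4.2 kcal/mol, and going from the gas phase to the SMD (solvation model based on density) continuum model of toluene at B3LYP-D3(BJ)/def2-SVP, in electronic energy, raises the barrier, counted from the separated molecules, by 3.6 kcal/mol.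

Where does the step lead? The path ends with a -25.2 kcal/mol reaction energy at ωB97M-V/def2-TZVP//B3LYP-D3(BJ)/def2-SVP in the gas phase, in electronic energy, between the minima at the two ends of the path. The same path shows a -23.9 kcal/mol reaction energy at B3LYP-D3(BJ)/def2-SVP in the gas phase, in electronic energy, between the minima at the two ends of the path. The two sides also have a -30.1 kcal/mol reaction energy at ωB97M-V/def2-TZVP//B3LYP-D3(BJ)/def2-SVP in the gas phase, in electronic energy, between the separate, relaxed molecules of the two sides. The blind forecast of -22.0 kcal/mol for the reaction energy in electronic energy between the separate, relaxed molecules of the two sides at ωB97M-V/def2-TZVP//B3LYP-D3(BJ)/def2-SVP in the gas phase was 8.1 kcal/mol too high.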